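In `O=[C:3]=[C:6](F)F.COC(OC)[C:7]#[CH:5]>>COC(OC)[C:7]1=[CH:5][C:6](F)(F)[C:3]1=O`, two bonds have to form, C6-C5 and C3-C7, and no bond is lost outright. The step drawn here, read from left to right, is a [2+2] cycloaddition of a ketene with an alkyne to a cyclobutenone. C6 carries the two fluorines and is doubly bonded to C3, which also bears the oxygen. C7 carries the carbon with the two methoxy groups and is triply bonded to C5, the terminal carbon with its hydrogen. On the way to the drawn product, C6-C3 drops to a single bond and C7-C5 drops to a double bond. C3 keeps its double bond to oxygen, and the atoms C3, C6, C5 and C7 make up a four-membered ring.

The path between the two sides was located at B3LYP-D3(BJ)/def2-SVP in the gas phase: the saddle point and the minima on both sides were optimised there, and every other level in this account is a single point on those geometries. Two questions are open. How high does the saddle point stand above the two starting molecules? And how far does that number differ when the energy of the same structures comes from another level?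

To fix the terms, unless something else is named, an energy here is an electronic energy at B3LYP-D3(BJ)/def2-SVP in the gas phase and a barrier is counted from the separated molecules. Five other levels stand beside the geometry's own, and the shifts come before the values. In the calculation, in electronic energy in the gas phase, the change from B3LYP-D3(BJ)/def2-SVP to B3LYP/6-31G(d)//B3LYP-D3(BJ)/def2-SVP raises the barrier, counted from the separated molecules, by 3.9 kcal/mol. For the next single point, in electronic energy in the gas phase, the change from B3LYP-D3(BJ)/def2-SVP to M06-2X/def2-TZVP//B3LYP-D3(BJ)/def2-SVP raises the barrier, counted from the separated molecules, by 5.1 kcal/mol. Then, in electronic energy in the gas phase, the change from B3LYP-D3(BJ)/def2-SVP to PBE0-D3(BJ)/def2-TZVP//B3LYP-D3(BJ)/def2-SVP moves the barrier, counted from the separated molecules, by 0.3 kcal/mol: the two values count as about the same. The remaining two levels share one functional and differ in basis set. With the first of them, in electronic energy in the gas phase, the change from B3LYP-D3(BJ)/def2-SVP to ωB97X-D/def2-SVP//B3LYP-D3(BJ)/def2-SVP raises the barrier, counted from the separated molecules, by 3.6 kcal/mol. With the second, in electronic energy in the gas phase, the change from B3LYP-D3(BJ)/def2-SVP to ωB97X-D/def2-TZVP//B3LYP-D3(BJ)/def2-SVP raises the barrier, counted from the separated molecules, by 6.3 kcal/mol.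

Written out level by level, the barrier in electronic energy above the separated molecules in the gas phase, always with the saddle point and the minima on both sides as optimised at B3LYP-D3(BJ)/def2-SVP, comes to 3.2 kcal/mol at B3LYP-D3(BJ)/def2-SVP, 7.1 kcal/mol at B3LYP/6-31G(d), 8.3 kcal/mol at M06-2X/def2-TZVP, 3.5 kcal/mol at PBE0-D3(BJ)/def2-TZVP, 6.8 kcal/mol at ωB97X-D/def2-SVP and 9.5 kcal/mol at ωB97X-D/def2-TZVP.

Now the energy between the two sides of the equation, taken in the same order. The geometry's own level gives a -74.7 kcal/mol reaction energy in electronic energy between the separate, relaxed molecules of the two sides at B3LYP-D3(BJ)/def2-SVP in the gas phase. The next two levels bring a -72.0 kcal/mol reaction energy in electronic energy between the separate, relaxed molecules of the two sides at B3LYP/6-31G(d)//B3LYP-D3(BJ)/def2-SVP in the gas phase and a -70.1 kcal/mol reaction energy in electronic energy between the separate, relaxed molecules of the two sides at M06-2X/def2-TZVP//B3LYP-D3(BJ)/def2-SVP in the gas phase. After them stands a -78.9 kcal/mol reaction energy in electronic energy between the separate, relaxed molecules of the two sides at PBE0-D3(BJ)/def2-TZVP//B3LYP-D3(BJ)/def2-SVP in the gas phase. The pair that shares one functional closes the series with a -80.4 kcal/mol reaction energy in electronic energy between the separate, relaxed molecules of the two sides at ωB97X-D/def2-SVP//B3LYP-D3(BJ)/def2-SVP in the gas phase and a -74.1 kcal/mol reaction energy in electronic energy between the separate, relaxed molecules of the two sides at ωB97X-D/def2-TZVP//B3LYP-D3(BJ)/def2-SVP in the gas phase.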